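Start with what the drawings show. The nitro member is `O=[N+]([O-])[C:2]1=[CH:5][C@@H:8]2[CH:1]=[CH:6][C@H:3]1O2` and the fluoro member is `F[C:2]1=[CH:5][C@@H:8]2[CH:1]=[CH:6][C@H:3]1O2`. Both have the same bicyclic skeleton, with an oxygen bridge between C8 and C3 and with double bonds at C1-C6 and C2-C5. The bonds C3-C2 and C8-C5 break, and furan separates from an alkyne. The one group that differs sits on C2, directly on an atom that loses a bond, and C2 stays in the alkyne.

What might such a group do? The forecaster reasoned that the nitro group would take up charge or odd-electron character developing on the alkyne side of the transition state. It argued that the closed reactant would offer the nitro group only an isolated double bond. The fluoro group was thought to do little for such a fragment. The forecaster judged that the fluoroalkyne would be costly to form, and that the transition state would inherit part of that penalty. The forecaster expected the nitro member to have the lower barrier and named a figure for the gap.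

What follows is electronic energy at ωB97M-V/def2-TZVP on geometries from B3LYP-D3(BJ)/def2-SVP in the gas phase wherever nothing else is named, with each barrier counted from the reactant at its lowest located minimum. The blind forecast that the nitro member would have the lower barrier holds: the barrier in electronic energy above the reactant at its lowest located minimum at ωB97M-V/def2-TZVP//B3LYP-D3(BJ)/def2-SVP in the gas phase for the fluoro member, 50.0 kcal/mol, is higher than that for the nitro member, 46.9 kcal/mol. How large is the difference? The barrier in electronic energy above the reactant at its lowest located minimum at ωB97M-V/def2-TZVP//B3LYP-D3(BJ)/def2-SVP in the gas phase of the nitro member lies 3.1 kcal/mol below that of the fluoro member. On its size, the blind forecast of 5.0 kcal/mol for the gap by which the nitro member would lie below the other, both barriers taken in electronic energy above the reactant at its lowest located minimum at ωB97M-V/def2-TZVP//B3LYP-D3(BJ)/def2-SVP in the gas phase, came out 1.9 kcal/mol too large, which counts as a hit. The geometry's own level gives a second reading. The barrier in electronic energy above the reactant at its lowest located minimum at B3LYP-D3(BJ)/def2-SVP in the gas phase for the nitro member, 40.6 kcal/mol, is lower than that for the fluoro member, 43.5 kcal/mol.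

A barrier is one number, and the saddle point has several bonds to inspect. What has to be known next is how far each has gone there. By bond order is meant the Wiberg bond order in the IAO basis, by charge the IAO charge, at B3LYP-D3(BJ)/def2-SVP. The transition state is late in both members.

The group stands on C2. The next bond to ask about is C3-C2. The share of its change in bond order that C3-C2 has made at the transition state of the fluoro member, 55%, is smaller than that at the transition state of the nitro member, 68%. C8-C5 is the other breaking bond, attached at C5. The share of its change in bond order that C8-C5 has made at the transition state of the fluoro member, 70%, is larger than that at the transition state of the nitro member, 59%. Within one member, how do the two compare? At the transition state of the fluoro member, C8-C5 is further along than C3-C2.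

Where does the step end? The reaction energy in electronic energy between the separate, relaxed molecules of the two sides at ωB97M-V/def2-TZVP//B3LYP-D3(BJ)/def2-SVP in the gas phase for the nitro member, 31.7 kcal/mol, is higher than that for the fluoro member, 26.9 kcal/mol. At this level the fluoroalkyne is the less costly of the two to form, so the forecaster's guess of a penalty for forming it does not hold.

That leaves the charges on the four atoms of the breaking bonds, and C2 carries the group. The charge on C2 at the transition state of the nitro member, -0.04 e, is more negative than that at the transition state of the fluoro member, 0.21 e. Its neighbour across the breaking bond is C3. The charge on C3 at the transition state of the nitro member, 0.07 e, is more positive than that at the transition state of the fluoro member, 0.04 e. At the other breaking bond, C8 comes next. The charge on C8 at the transition state of the fluoro member, 0.07 e, and that at the transition state of the nitro member, 0.06 e, are about the same. Then C5, bonded to C2. The charge on C5 at the transition state of the nitro member, -0.19 e, is more positive than that at the transition state of the fluoro member, -0.33 e. Does the charge on C5 go along with the barrier here? In this pair the lower barrier in electronic energy above the reactant at its lowest located minimum at ωB97M-V/def2-TZVP//B3LYP-D3(BJ)/def2-SVP in the gas phase goes with the less negative charge on C5 at the transition state.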